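Note to self, on this step: `C1CC([C:6]2=[CH:3][C@@H:8]([B:2]3OCCO3)[CH:9]=[CH:1]2)C1>>C1CC([C:6]2=[CH:1][C@H:9]([B:2]3OCCO3)[CH:8]=[CH:3]2)C1`. B2-C9 has to form and B2-C8 has to break. The ring is made of five carbons, C6, C3, C8, C9 and C1, with the cyclobutyl group on C6. Boron sits on C8 on the left side and on C9 on the right side, and B2 keeps its two oxygens in a ring of its own. In the drawing, C8-C3 rises to a double bond and C1-C6 rises to a double bond, while C9-C1 drops to a single bond and C6-C3 drops to a single bond.

As drawn, from left to right, this step is a [1,5]-sigmatropic shift of a boryl group around a cyclopentadiene ring. The two sides of this step are mirror images of one molecule, which a drawing without stereo marks does not show: the step is degenerate.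

The saddle point and the minima on both sides were optimised at B3LYP-D3(BJ)/def2-SVP, and every other level here is a single point on those geometries. Two things are open. How high is the barrier for taking boron across from C8 to C9? And how far does that number differ from level to level?

Unless something else is named, barriers are counted from the reactant at its lowest located minimum and given in electronic energy, in the gas phase, at B3LYP-D3(BJ)/def2-SVP. For the geometry's own level, the calculation puts the step at a barrier of 13.3 kcal/mol at B3LYP-D3(BJ)/def2-SVP in the gas phase, in electronic energy, above the reactant at its lowest located minimum, alongside a reaction energy of 0.0 kcal/mol at B3LYP-D3(BJ)/def2-SVP in the gas phase, in electronic energy, between the reactant and the product, each at its lowest located minimum.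

Now the single points, one name at a time. The closest relative of the reference comes out at a barrier of 14.2 kcal/mol at B3LYP/def2-SVP//B3LYP-D3(BJ)/def2-SVP in the gas phase, in electronic energy, above the reactant at its lowest located minimum, next to a reaction energy of 0.0 kcal/mol at B3LYP/def2-SVP//B3LYP-D3(BJ)/def2-SVP in the gas phase, in electronic energy, between the reactant and the product, each at its lowest located minimum. With B3LYP-D3(BJ)/def2-SVP as the reference, B3LYP/def2-SVP//B3LYP-D3(BJ)/def2-SVP moves the barrier, counted from the reactant at its lowest located minimum, by no more than 0.9 kcal/mol, in electronic energy in the gas phase: the two values count as about the same.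

What happens to the number when the functional changes and the basis set stays? One answer is a barrier of 10.0 kcal/mol at PBE0-D3(BJ)/def2-SVP//B3LYP-D3(BJ)/def2-SVP in the gas phase, in electronic energy, above the reactant at its lowest located minimum, beside a reaction energy of 0.0 kcal/mol at PBE0-D3(BJ)/def2-SVP//B3LYP-D3(BJ)/def2-SVP in the gas phase, in electronic energy, between the reactant and the product, each at its lowest located minimum. With B3LYP-D3(BJ)/def2-SVP as the reference, PBE0-D3(BJ)/def2-SVP//B3LYP-D3(BJ)/def2-SVP gives a barrier, counted from the reactant at its lowest located minimum, that is 3.3 kcal/mol lower, in electronic energy in the gas phase.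

A third functional on that basis set yields a barrier of 12.8 kcal/mol at ωB97X-D/def2-SVP//B3LYP-D3(BJ)/def2-SVP in the gas phase, in electronic energy, above the reactant at its lowest located minimum, along with a reaction energy of 0.0 kcal/mol at ωB97X-D/def2-SVP//B3LYP-D3(BJ)/def2-SVP in the gas phase, in electronic energy, between the reactant and the product, each at its lowest located minimum. With B3LYP-D3(BJ)/def2-SVP as the reference, ωB97X-D/def2-SVP//B3LYP-D3(BJ)/def2-SVP moves the barrier, counted from the reactant at its lowest located minimum, by no more than 0.5 kcal/mol, in electronic energy in the gas phase: the two values count as about the same.

And with that functional kept and the basis set changed? On the same geometries the step comes to a barrier of 14.4 kcal/mol at ωB97X-D/def2-TZVP//B3LYP-D3(BJ)/def2-SVP in the gas phase, in electronic energy, above the reactant at its lowest located minimum, with a reaction energy of 0.0 kcal/mol at ωB97X-D/def2-TZVP//B3LYP-D3(BJ)/def2-SVP in the gas phase, in electronic energy, between the reactant and the product, each at its lowest located minimum. With B3LYP-D3(BJ)/def2-SVP as the reference, ωB97X-D/def2-TZVP//B3LYP-D3(BJ)/def2-SVP gives a barrier, counted from the reactant at its lowest located minimum, that is 1.1 kcal/mol higher, in electronic energy in the gas phase.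

One more functional remains, on that same basis set, and it has a barrier of 13.9 kcal/mol at ωB97M-V/def2-TZVP//B3LYP-D3(BJ)/def2-SVP in the gas phase, in electronic energy, above the reactant at its lowest located minimum, together with a reaction energy of 0.0 kcal/mol at ωB97M-V/def2-TZVP//B3LYP-D3(BJ)/def2-SVP in the gas phase, in electronic energy, between the reactant and the product, each at its lowest located minimum. With B3LYP-D3(BJ)/def2-SVP as the reference, ωB97M-V/def2-TZVP//B3LYP-D3(BJ)/def2-SVP moves the barrier, counted from the reactant at its lowest located minimum, by no more than 0.6 kcal/mol, in electronic energy in the gas phase: the two values count as about the same.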